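`C[C:2](C)([O:5][C:7](=[O:6])[N:1]1[CH2:4]Cn2c(ccc2C(=O)OC)[CH2:3]1)C`

Two methylene groups flank N1: C3, bonded directly to the pyrrole ring, and C4, bonded to a further methylene that leads to the pyrrole nitrogen. Also on N1 sits C7, which carries the carbonyl oxygen O6 and the oxygen O5, and O5 leads on to the tert-butyl group through C2. We put the whole molecule on the board: `C[C:2](C)([O:5][C:7](=[O:6])[N:1]1[CH2:4]Cn2c(ccc2C(=O)OC)[CH2:3]1)C`. What happens here is a turn around the bond from carbon to nitrogen in a carbamate. We picture C7 with its two oxygens swinging about C7-N1 as a unit, while N1, C3 and C4 belong to the six-membered ring fused to the pyrrole. The methyl ester sits on the pyrrole carbon next to the pyrrole nitrogen, out at the far edge of our picture, and no bond forms or breaks anywhere along the way. Energies and coordinates stem from OrbMol v2, which is a neural network potential. The drawing leaves several questions open for us. Which methylene keeps company with O6 at each end of the turn? Where do C3 and C4 lie when the carbonyl stands across its usual plane? How far does C7-N1 stretch on the way up? Does N1 stay flat, or does it fold? Does the carbonyl feel the turn, and does the tert-butoxy arm turn about C7-O5 as well? How tall is the barrier, and does either form lie lower?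

We begin with the sides. The side of O6 is held by C3 in the form it leaves and by C4 in the form it reaches. The torsion angle O6-C7-N1-C4 passes from about 170° through 60° at the transition state to about -10°. The torsion angle O6-C7-N1-C3 is about 5° in the form it leaves, -61° at the saddle and about -170° in the form it reaches. At the transition state C3 and C4 straddle the carbonyl plane and lean toward O6.

Next we read the bonds around the axis. C7-N1 runs from 1.36 Å in the form it leaves to 1.43 Å in the transition state and to 1.37 Å in the form it reaches. The sum of the three bond angles at N1 moves from 359° through about 330° at the saddle point to 358°. C7-O6 is 1.21 Å at all three points. At the transition state the twist about C7-O5 (zero when flat) comes to about 0°; it is about 0° in the form it leaves and about 5° in the form it reaches. The potential was built to copy ωB97M-V in def2-TZVPD.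

Now we put the shapes aside and write the energies beside them. Numbers mean gas-phase electronic energy, counted from the first minimum. The turn costs us a 13.3 kcal/mol barrier. The path was traced from a single initial conformer. End minus start is 0.0 kcal/mol, too little to call one the lower. Just one of the two paths over the top was calculated.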